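What bonds change when these two molecules meet, and how high is the barrier of that step?

Let us begin with the drawing and with the groups that sit on or next to the reacting atoms: `c1ccc([N-:7][N+:3]#[CH:1])cc1.c1coc([C:2]#[N:6])n1>>c1ccc(-[n:7]2[n:3][cH:1][n:6][c:2]2-c2ncco2)cc1`. As drawn, from left to right, this step is a 1,3-dipolar cycloaddition of a nitrile imine to a nitrile.

In `[CH:1]#[N+:3][N-:7]c1ccccc1` the three reacting atoms run in a chain: N7, N3, C1. A phenyl ring sits on N7, which carries the formal negative charge. N3 carries the formal positive charge and stands between N7 and C1. C1 closes the chain and bears one hydrogen, and C1-N3 is drawn as a triple bond. In `[N:6]#[C:2]c1ncco1` the reacting pair is the cyano group, with C2 and N6 joined by the triple bond N6-C2. C2 sits on an oxazole ring, at the ring carbon between its oxygen and its nitrogen. N6 is the terminal atom and bears no substituent.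

Two bonds form. C1-N6 joins the hydrogen-bearing carbon of the one molecule to the nitrogen of the cyano group, and N7-C2 joins the phenyl-bearing nitrogen to the cyano carbon. C1-N3 and N6-C2, drawn triple in the reactants, are ring bonds in the product. New in the product is a five-membered ring of three nitrogens and two carbons. In it N7 bears the phenyl ring, C1 its hydrogen and C2 the oxazole ring.

One level throughout, B3LYP-D3(BJ)/def2-SVP, gas phase, geometries and harmonic frequencies included; in this class two molecules meet at the saddle point; each barrier is taken from the separated molecules. At absolute zero the vibrations still hold energy, the zero-point energy; its change up to the saddle point corrects the electronic barrier. A correction of +0.6 kcal/mol leads from this step's barrier of 3.8 kcal/mol in electronic energy to 4.4 kcal/mol with zero-point energy. Counted over 39 of the class's steps, the correction has a median of +0.8 kcal/mol; the middle four fifths reach from +0.5 kcal/mol to +1.3 kcal/mol; the step told here lies inside that range. An estimate for a further step of the class: its electronic barrier and 0.8 kcal/mol on top, give or take 0.5 kcal/mol; at least four counted steps in five bear that out. For this step the sum is 4.6 kcal/mol, the computed barrier 4.4 kcal/mol: a gap of 0.2 kcal/mol, inside the margin.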